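A: Here is the step: `[Pd+:2]<-1([CH2:4][CH2:6]c2c(Cl)[nH]c(C(=O)N[C@@H]3Cc4c(CC3)nc(s4)N)c2)<-[P:3](C(C)C)(C(C)C)CC[P:1]1(C(C)C)C(C)C>>[PdH+:2]<-1<-2(<-[CH:6](c3cc(C(=O)N[C@H]4CCc5nc(sc5C4)N)[nH]c3Cl)=[CH2:4]1)<-[P:3](C(C)C)(C(C)C)CC[P:1]2(C(C)C)C(C)C`
B: Begin at the far end, with the amino group on the thiazole. That ring shares an edge with a saturated carbon ring, and one stereocentre there carries the amide nitrogen.
A: From the amide carbonyl we reach a pyrrole, its ring nitrogen bearing hydrogen and a chlorine on the next carbon round. The carbon beside that chlorine holds the chain: C6 first, carrying H6, then C4, which ends on Pd2.
B: We have reached the metal. The step is the loss of a beta hydrogen from a cationic palladium alkyl to the metal.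
A: How do we read the end drawing? Arrows in the drawing mark ligand atoms that lend electrons to the metal, and arrows from neighbouring carbons stand together for one side-on hold.
B: Both geometries and energies are those of OrbMol v2 (a neural network potential). What else sits on Pd2?
A: The ligands of Pd2 at the start include bis(diisopropylphosphino)ethane.
B: Which atoms move?
A: As drawn, Pd2-H6 forms, and C6-H6 breaks; C6 joins Pd2 as part of the bound alkene. The amide, the pyrrole and the thiazole stay as drawn.
B: What does the drawing leave open? Does Pd2 already feel H6 at the start?
A: The drawing omits it, but at the start H6 and C6 are already held by Pd2, an agostic contact.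
B: What stands opposite what on the metal?
A: At the start C4 stands across Pd2 from P1, at the end the former H6 from P3, and no rearranged form was calculated.
B: And the charge?
A: The complex is a singly charged cation, taken without a counterion.
B: Then walk the shape along the path, starting with the moving hydrogen.
A: C6-H6 is 1.19 Å in the starting form and 1.69 Å at the top of the barrier. Pd2-H6 is 1.59 Å at the top of the barrier and 1.57 Å in the final form.
B: And the carbons on the metal?
A: Pd2-C6 moves from 2.35 Å in the starting form to 2.30 Å at the top of the barrier. Pd2-C4 moves from 2.04 Å through 2.15 Å at the top of the barrier to 2.28 Å. C4-C6 is 1.50 Å in the starting form, 1.41 Å at the top of the barrier and 1.37 Å in the final form.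
B: The phosphorus atoms?
A: In the starting form Pd2-P1 is 2.35 Å, at the top of the barrier 2.29 Å, in the final form 2.24 Å. In the starting form Pd2-P3 is 2.25 Å, at the top of the barrier 2.33 Å, in the final form 2.37 Å. The angle C4-Pd2-P3 is 98° in the starting form, 101° at the top of the barrier and 92° in the final form.
B: OrbMol v2 was fitted to ωB97M-V/def2-TZVPD, and a small network trained at that level on like steps corrected its electronic energies. What do the energies come to?
A: The measure is gas-phase electronic energy, from the starting minimum. The path takes a climb of 4.5 kcal/mol to the saddle point. A single initial conformer lies behind the barrier.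
B: And the far side of the step?
A: Counted from the start, the final form is 2.5 kcal/mol higher.
B: How firm are these figures?
A: In one direction, forward or back, the barrier is near the error of the method. Zero-point energy is missing from the electronic energies, and a hydrogen moves in this step.
B: And the rest of the cycle?
A: The earlier and later steps of the cycle were not calculated.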